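`C[C:8](C)(/[CH:2]=[CH:4]/C#N)[O:1][C:6]#[N:7]`

C8 is a tertiary carbon: it bears two methyl groups and O1, and it is joined to C2. C2 is double-bonded to C4, and C4 carries a cyano group. On the other side of O1 stands C6, triple-bonded to N7. The reaction as drawn is `C[C:8](C)(/[CH:2]=[CH:4]/C#N)[O:1][C:6]#[N:7]>>C[C:8](C)=[CH:2][C@H:4](C#N)[N:7]=[C:6]=[O:1]`. As drawn, from left to right, this step is a [3,3]-sigmatropic rearrangement of an allylic cyanate or thiocyanate to an isocyanate or isothiocyanate. N7-C4 forms and O1-C8 breaks, and at the transition state the reacting atoms form a ring of six atoms. As drawn, C8-C2 rises to a double bond, C2-C4 drops to a single bond, C6-O1 rises to a double bond and N7-C6 drops to a double bond.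

The forecaster reasoned that the isocyanate should lie well below the cyanate in energy, so the transition state should be early. The forecaster judged O1-C8 to be weak at a tertiary carbon. The forecaster argued that allyl cation character over C8, C2 and C4 should help the stretching of O1-C8. The cyano group on C4 should withdraw electron density from that carbon, so N7-C4 formation should lag. O1-C8 would thus change before N7-C4, and the forecaster concluded that the path would still pass through a single saddle in one stage with no intermediate. The tertiary carbon was thought to lower the barrier, and the cyano group should raise it slightly.

The setting, unless another is named: electronic energy, B3LYP-D3(BJ)/def2-SVP, the gas phase, with a barrier measured from the minimum at the reactant end of the path. The bond orders are of Wiberg's kind, in the IAO basis. The atoms to look at are N7, C4, O1 and C8. 2% of the way along the stretch of the path in which the bonds change, the electronic energy at B3LYP-D3(BJ)/def2-SVP in the gas phase lies 5.8 kcal/mol above the minimum at the reactant end of the path; N7-C4 measures 2.82 Å (bond order 0.02), O1-C8 measures 1.58 Å (0.73).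

Where does the transition state lie? The transition state is reached at 39% of the stretch of the path in which the bonds change. The blind forecast that the transition state would be early does not hold: at the transition state the two forming and breaking bonds stand, on average, at 43% of their change in bond order; under 40% counts as early and over 60% as late, so it is central; the per cent of the stretch measures something else, the place on the way.

How high is that saddle point? The calculation yields a barrier that comes to 19.8 kcal/mol in electronic energy above the minimum at the reactant end of the path at ωB97M-V/def2-TZVP//B3LYP-D3(BJ)/def2-SVP in the gas phase. Beside it stands a barrier that comes to 12.9 kcal/mol in electronic energy above the minimum at the reactant end of the path at B3LYP-D3(BJ)/def2-SVP in the gas phase. The blind forecast of 23.0 kcal/mol for the barrier in electronic energy above the minimum at the reactant end of the path at B3LYP-D3(BJ)/def2-SVP in the gas phase turned out 10.1 kcal/mol too high.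

Do O1-C8 and N7-C4 change together or one after the other? O1-C8 has made half of its change by 25% of the stretch of the path in which the bonds change, and N7-C4 has made half of its change by 70% of that stretch. O1-C8 is further along than N7-C4 at the transition state. As for the sequence, the blind forecast that O1-C8 would change before N7-C4 along the path holds: along the path N7-C4 lags behind O1-C8. The forecast that the path would run in one stage holds: the path runs in one stage.

On the descent, N7-C4 and O1-C8 are again the bonds to look at. 77% of the way along the stretch of the path in which the bonds change, the electronic energy at B3LYP-D3(BJ)/def2-SVP in the gas phase lies 4.0 kcal/mol above the minimum at the reactant end of the path; N7-C4 measures 1.89 Å (bond order 0.57), O1-C8 measures 2.55 Å (0.04). The path goes on beyond the point at 77% of that stretch: the energy there is still 26.6 kcal/mol above the minimum at the product end of the path. The whole step has a reaction energy that comes to -22.6 kcal/mol in electronic energy between the minima at the two ends of the path at B3LYP-D3(BJ)/def2-SVP in the gas phase.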